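`C#Cc1c[nH][n:6][cH:2]1`

The bonds of this step change inside a ring of three atoms at the saddle point: C2, N6 and H2. In the reactant `C#Cc1c[nH][n:6][cH:2]1` the hydrogen H2 stands on the ring carbon C2, and N6 is the ring nitrogen next to it, the one that carries no hydrogen of its own. The other nitrogen already has its hydrogen, and the ethynyl group sits on the ring carbon between the two carbon-hydrogen positions. In the product `C#Cc1[cH+][nH][nH:6][c-:2]1` the hydrogen has moved across to its neighbour. The bond C2-H2 breaks and the bond N6-H2 forms, in the same step, and nothing else in the drawn connectivity is touched. As drawn, the product has both nitrogens bearing a hydrogen, a formal negative charge on C2 and a formal positive charge on the remaining carbon-hydrogen position of the five-membered ring.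

The saddle point and the minima on both sides of it were optimised at B3LYP-D3(BJ)/def2-SVP in the gas phase. Two further levels were then applied as single points on those geometries. What this case can show is limited to one thing: how the numbers for this one hydrogen shift respond when the level changes. How high is the climb to the three-membered arrangement, and by how much does the answer depend on the level that is named with it? How does the energy of the charge-separated product, counted from the reactant, respond to the same change?

A convention comes before any energy: unless something else is named, an energy here is an electronic energy at B3LYP-D3(BJ)/def2-SVP in the gas phase, and a barrier is counted from the minimum at the reactant end of the path.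

The shifts are taken in turn, starting from the level of the geometry. The calculation gives that going from B3LYP-D3(BJ)/def2-SVP to M06-2X/def2-TZVP//B3LYP-D3(BJ)/def2-SVP, in electronic energy in the gas phase, lowers the barrier, counted from the minimum at the reactant end of the path, by 1.1 kcal/mol. For the third level, the calculation gives that going from B3LYP-D3(BJ)/def2-SVP to ωB97M-V/def2-TZVP//B3LYP-D3(BJ)/def2-SVP, in electronic energy in the gas phase, lowers the barrier, counted from the minimum at the reactant end of the path, by 2.5 kcal/mol.

The barriers themselves come next, in the same order of levels. For the transfer of H2 the calculation gives an 83.5 kcal/mol barrier in electronic energy above the minimum at the reactant end of the path at B3LYP-D3(BJ)/def2-SVP in the gas phase. The single points at the second level yield an 82.4 kcal/mol barrier in electronic energy above the minimum at the reactant end of the path at M06-2X/def2-TZVP//B3LYP-D3(BJ)/def2-SVP in the gas phase. Those at the third yield an 81.0 kcal/mol barrier in electronic energy above the minimum at the reactant end of the path at ωB97M-V/def2-TZVP//B3LYP-D3(BJ)/def2-SVP in the gas phase.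

The product side remains, again level by level. At the geometry's own level the calculation finds a reaction energy of 50.6 kcal/mol in electronic energy between the minima at the two ends of the path at B3LYP-D3(BJ)/def2-SVP in the gas phase. The second level gives a reaction energy of 50.5 kcal/mol in electronic energy between the minima at the two ends of the path at M06-2X/def2-TZVP//B3LYP-D3(BJ)/def2-SVP in the gas phase. The third gives a reaction energy of 49.4 kcal/mol in electronic energy between the minima at the two ends of the path at ωB97M-V/def2-TZVP//B3LYP-D3(BJ)/def2-SVP in the gas phase.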